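The case is this step: `CC(C)O/[C:7](=[CH:9]/[CH:8]=[N:2]/C)[CH3:4]>>CC(C)O[C:7](/[CH:9]=[CH:8]\[NH:2]C)=[CH2:4]`. In the reactant, C7 carries the isopropoxy oxygen, the methyl carbon C4 with its hydrogen H4, and a double bond to C9. C9 is joined to C8, and C8 is doubly bonded to N2, which bears a methyl group. H4 therefore starts on a methyl group at one end of the chain C4, C7, C9, C8, N2, and the nitrogen that receives it stands at the other end. H4-N2 forms and H4-C4 breaks. Along the chain, C4-C7 rises to a double bond, C7-C9 drops to a single bond, C9-C8 rises to a double bond and C8-N2 drops to a single bond. The isopropoxy group stays on C7 and the methyl group stays on N2.

As drawn, from left to right, this step is a [1,5] sigmatropic shift of hydrogen from a methyl group, cis to the imine carbon and facing the lone pair of nitrogen, to the nitrogen of a 1-azadiene, giving a dienamine.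

The saddle point of this shift and the minima on both sides were optimised at B3LYP-D3(BJ)/def2-SVP in the gas phase, and each further level is a single point on those geometries. How high is the barrier at the level of the optimisation, and what does each single point give for it? What reaction energy belongs to each level? By how much does each single point differ from the level of the optimisation?

Unless something else is named, an energy here is an electronic energy at B3LYP-D3(BJ)/def2-SVP in the gas phase and a barrier is counted from the reactant at its lowest located minimum. The calculation starts from a 24.9 kcal/mol barrier in electronic energy above the reactant at its lowest located minimum at B3LYP-D3(BJ)/def2-SVP in the gas phase. Changing only the basis set leads to a 26.4 kcal/mol barrier in electronic energy above the reactant at its lowest located minimum at B3LYP-D3(BJ)/def2-TZVP//B3LYP-D3(BJ)/def2-SVP in the gas phase. Two other functionals remain, each with its own basis set. The first of them gives a 30.0 kcal/mol barrier in electronic energy above the reactant at its lowest located minimum at M06-2X/6-31G(d)//B3LYP-D3(BJ)/def2-SVP in the gas phase. The second returns a 27.6 kcal/mol barrier in electronic energy above the reactant at its lowest located minimum at ωB97X-D/6-311+G(d,p)//B3LYP-D3(BJ)/def2-SVP in the gas phase.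

Now the two ends of the step, the reactant and the dienamine that carries the former H4 on N2. For this pair the optimisation level yields a reaction energy that comes to 1.7 kcal/mol in electronic energy between the reactant and the product, each at its lowest located minimum at B3LYP-D3(BJ)/def2-SVP in the gas phase. The change of basis set gives a reaction energy that comes to 2.3 kcal/mol in electronic energy between the reactant and the product, each at its lowest located minimum at B3LYP-D3(BJ)/def2-TZVP//B3LYP-D3(BJ)/def2-SVP in the gas phase. Next stands a reaction energy that comes to 5.8 kcal/mol in electronic energy between the reactant and the product, each at its lowest located minimum at M06-2X/6-31G(d)//B3LYP-D3(BJ)/def2-SVP in the gas phase. The last single point yields a reaction energy that comes to 2.2 kcal/mol in electronic energy between the reactant and the product, each at its lowest located minimum at ωB97X-D/6-311+G(d,p)//B3LYP-D3(BJ)/def2-SVP in the gas phase.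

What remains is the difference in the barrier for each single point, taken in the same order. For the change of basis set, set against B3LYP-D3(BJ)/def2-SVP, B3LYP-D3(BJ)/def2-TZVP//B3LYP-D3(BJ)/def2-SVP raises the barrier, counted from the reactant at its lowest located minimum, by 1.5 kcal/mol; both barriers are in electronic energy in the gas phase. For the next single point, set against B3LYP-D3(BJ)/def2-SVP, M06-2X/6-31G(d)//B3LYP-D3(BJ)/def2-SVP raises the barrier, counted from the reactant at its lowest located minimum, by 5.1 kcal/mol; both barriers are in electronic energy in the gas phase. For the last one, set against B3LYP-D3(BJ)/def2-SVP, ωB97X-D/6-311+G(d,p)//B3LYP-D3(BJ)/def2-SVP raises the barrier, counted from the reactant at its lowest located minimum, by 2.7 kcal/mol; both barriers are in electronic energy in the gas phase.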